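The drawing shows two molecules, and the groups around their reacting atoms can be read straight from it: `[BH3-:3][NH3+:9].C[C:8](C)=[N:2]c1c(F)c(F)c(F)c(F)c1F>>[BH2:3][NH2:9].C[CH:8](C)[NH:2]c1c(F)c(F)c(F)c(F)c1F`.

The step drawn here, read from left to right, is a transfer of two hydrogens from an amine borane to an imine.

Which atoms of the amine borane `[BH3-:3][NH3+:9]` take part? Boron B3 and nitrogen N9 are joined by a single bond, and each carries three hydrogens. As drawn, B3 has a formal negative charge and N9 a formal positive charge. H3 is one of the three hydrogens on B3, and H9 is one of the three on N9.

What stands at the reacting end of the imine `C[C:8](C)=[N:2]c1c(F)c(F)c(F)c(F)c1F`? C8 is double-bonded to N2 and bears two methyl groups, with no hydrogen on it. N2 bears a pentafluorophenyl group and, as drawn, no hydrogen either. The ring of that group has six carbon atoms; one is attached to the nitrogen, and the other five each carry a fluorine.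

Which bonds change? Each named hydrogen leaves its atom in the amine borane and arrives on the imine. H9-N9 breaks and the new bond H9-N2 forms, which carries a hydrogen from nitrogen to nitrogen. B3-H3 breaks and the new bond H3-C8 forms, which carries a hydrogen from boron to carbon. C8-N2 drops to a single bond.

What is new in the products? The imine has become the amine `C[CH:8](C)[NH:2]c1c(F)c(F)c(F)c(F)c1F`: C8 now bears the former H3 along with its two methyl groups, and N2 bears the former H9 along with C8 and the ring. The amine borane has become `[BH2:3][NH2:9]`, in which B3 and N9 remain joined, each bears two hydrogens, and the formal charges are gone.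

The geometries come from B3LYP-D3(BJ)/def2-SVP; the barriers, electronic energies in the gas phase, count from the separated molecules. Between B3LYP-D3(BJ)/def2-SVP and B3LYP-D3(BJ)/def2-TZVP this step's barrier moves by +6.4 kcal/mol: from 2.4 kcal/mol to 8.8 kcal/mol. The 52 steps of its class computed alike show +4.4 kcal/mol in the median for that change, eight of ten between +4.1 kcal/mol and +5.5 kcal/mol: this step lies over the upper end of that span. Add the class's median to a barrier at B3LYP-D3(BJ)/def2-SVP: in eight of ten or more of these steps the sum lay within 1.1 kcal/mol of the barrier at B3LYP-D3(BJ)/def2-TZVP; on a next step of the class allow for as much. For this step the sum did not come within the allowance: 6.8 kcal/mol, 2.0 kcal/mol from its barrier at B3LYP-D3(BJ)/def2-TZVP; with nothing added the two barriers lie 6.4 kcal/mol apart; this step is one of the 52 steps counted.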